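On seeing the structures, the forecaster thought of a hydrogen shift joined to a fragmentation. What can be read off the drawing comes before any reasoning. The reactant is `[H]/N=[C:5](/N)[O:3][CH:9]=O`. Its formyl hydrogen H9 sits on C9, and C9 is tied through O3 to C5, the carbon that carries the amino and the imino nitrogen. The products are `[H]/N=[CH:5]/N` and `O=[C:9]=[O:3]`. C5-H9 forms, C9-H9 breaks and C5-O3 breaks. The reacting atoms C5, O3, C9 and H9 close a ring of four atoms at the transition state.

How high would such a step stand? The forecaster reasoned that a hydrogen bridge inside so small a ring would be bent and poorly aligned, and that this should make the step costly. It thought that the two nitrogens on the accepting carbon would make it a reluctant taker of a hydride-like hydrogen. Against that, the forecaster argued that the departing fragment would be a very stable molecule, and that the nitrogens could steady positive character growing on the carbon as the oxygen leaves. Weighing both sides, it expected a barrier that would be high but not extreme.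

What should the geometry look like? The forecaster pictured the bond from carbon to oxygen as cleaving heterolytically, and expected it to be considerably stretched at the saddle point. The bond from the formyl carbon to the hydrogen should, in the forecaster's view, be stretched only moderately. With both old bonds partly gone and the new one partly made, the forecaster concluded that the transition state would lie midway along the path.

Now the questions can be put to the calculation one at a time. The starting lengths have to be known before any stretch can be judged. The optimised reactant minimum has a C5-O3 distance of 1.40 Å at the reactant end of the path and a C9-H9 distance of 1.11 Å. How long is the link to oxygen at the saddle point? There the calculation finds a C5-O3 distance of 2.18 Å at the transition state. On that length, the forecast of 1.95 Å for C5-O3 is 0.23 Å shorter than the calculated value. What of the hydrogen and its old partner? The same structure shows a C9-H9 distance of 1.25 Å. The forecast of 1.35 Å for C9-H9 is 0.10 Å longer than the calculated value and counts as a hit. The new contact is the remaining distance to ask for, and C9-H9 at the transition state, 1.25 Å, is shorter than C5-H9, 1.69 Å.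

Lengths alone do not say how far a bond has changed, and a second measure is needed. A word on its definition: the charges are IAO charges and the bond orders are of Wiberg's kind, in the IAO basis, at B3LYP-D3(BJ)/def2-SVP. By that measure C5-O3 has covered 82% of the way to its product bond order at the transition state, while C9-H9 has covered 31% of the way to its product bond order. For the new bond, C5-H9 has covered 21% of the way to its product bond order. Does the hydrogen carry negative charge as it crosses? The analysis puts 0.10 e on H9 at the reactant end of the path and -0.03 e on H9 at the transition state. On the leaving oxygen it puts -0.34 e on O3 at the reactant end of the path and -0.53 e on O3 at the transition state. Is there a pause anywhere between the two minima? In the computed profile the path has a single stage. Where on the path does the saddle point lie? Here on average the three forming and breaking bonds stand at 44% of their change in bond order at the transition state. As to its place, the blind forecast that the transition state would be central holds: the saddle point is central.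

The energy is left, and a convention must be fixed before a value means anything: the level is M06-2X/def2-TZVP//B3LYP-D3(BJ)/def2-SVP in the gas phase and the energies are given in electronic energy, unless something else is named; a barrier is counted from the minimum at the reactant end of the path. Where do the products end up? The two minima are linked by a reaction energy of -19.8 kcal/mol in electronic energy between the minima at the two ends of the path at M06-2X/def2-TZVP//B3LYP-D3(BJ)/def2-SVP in the gas phase. How much depends on the functional chosen? One answer is a barrier of 58.1 kcal/mol in electronic energy above the minimum at the reactant end of the path at B3LYP-D3(BJ)/def2-SVP in the gas phase. A further one is a barrier of 64.4 kcal/mol in electronic energy above the minimum at the reactant end of the path at ωB97M-V/def2-TZVP//B3LYP-D3(BJ)/def2-SVP in the gas phase. The third functional yields a barrier of 66.9 kcal/mol in electronic energy above the minimum at the reactant end of the path at M06-2X/def2-TZVP//B3LYP-D3(BJ)/def2-SVP in the gas phase. Concerning the height, the blind forecast of 50.0 kcal/mol for the barrier in electronic energy above the minimum at the reactant end of the path at M06-2X/def2-TZVP//B3LYP-D3(BJ)/def2-SVP in the gas phase lies 16.9 kcal/mol under the calculated value.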